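How close can a forecast made from the drawn structures alone come to the calculation for this step?

Let us begin with what the forecaster could see and what it could not. It had the structures, the bonds that change, the level, the medium and the question; it had no number from the calculation.

Here is the step as drawn: `CC(C)(C)[C@@H:2]1[CH:9]=[CH:6][CH2:4][S@@:8](=O)[O:7]1>>CC(C)(C)/[CH:2]=[CH:9]\[CH:6]=[CH2:4].O=[S:8]=[O:7]`.

The step drawn here, read from left to right, is a retro-hetero-Diels-Alder loss of sulfur dioxide from a sultine to a diene.

Read the left side first. The ring has six atoms: C2, C9, C6, C4, S8 and O7. C2 carries the tert-butyl group, S8 carries the second oxygen, and C9 and C6 share the ring's double bond. Now the right side. C4-S8 and C2-O7 break. C6-C9 drops to a single bond, while C4-C6 and C9-C2 each rise to a double bond. O7-S8 rises to a double bond as well, and the four carbons C2, C9, C6 and C4 end up as the diene beside sulfur dioxide.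

The forecaster reasoned that the carbon-sulfur bond would be the weaker of the two and would stretch readily. It expected the carbon-oxygen bond to be the stiffer one. The tert-butyl group on C2 should ease a partial positive charge as the oxygen departs. The forecaster concluded that the carbon-sulfur bond would stretch the further of the two. The forecaster pictured both bonds on the way to rupture with the conjugation of the diene only partly established, and it concluded that the transition state would be central. The forecaster argued that regained diene conjugation and a strong sulfur-oxygen double bond would ease the barrier.

Now to the calculation, beginning with the carbon-sulfur bond. The optimised structures have a C4-S8 distance of 1.85 Å at the reactant end of the path and a C4-S8 distance of 2.35 Å at the transition state. The forecast of 2.45 Å for C4-S8 came out 0.10 Å too long, which counts as a hit. For the carbon-oxygen bond the calculation has a C2-O7 distance of 1.44 Å at the reactant end of the path and a C2-O7 distance of 2.06 Å at the transition state. The forecast of 2.10 Å for C2-O7 came out 0.04 Å too long, which counts as a hit. The guess that the carbon-sulfur bond would stretch the further does not hold, though: C2-O7 lengthens more than C4-S8 on the way to the transition state.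

To ask how far the bonds have come, one needs a scale, and here the charges are IAO charges and the bond orders are of Wiberg's kind, in the IAO basis, at B3LYP-D3(BJ)/def2-SVP. The path runs in one stage, and along the path C2-O7 and C4-S8 change together. The bond order of C4-S8 at the transition state, 0.36, and that of C2-O7, 0.32, are about the same. Along the carbon chain the saddle point shows C4-C6 with a bond order of 1.41 at the transition state, C9-C2 with a bond order of 1.40 and C6-C9 with a bond order of 1.44. At the sulfur it has O7-S8 with a bond order of 1.13. C4-S8 stands at 60% of its change in bond order, and C2-O7 stands at 65% of its change in bond order. The two breaking bonds share a synchronicity of 0.96 at the transition state. On average the two breaking bonds stand at 63% of their change in bond order at the transition state. The blind forecast that the transition state would be central does not hold: the transition state is late.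

Two charges belong here as well. The oxygen in the ring has O7 with a charge of -0.57 e at the reactant end of the path and O7 with a charge of -0.72 e at the transition state. For the sulfur the calculation has S8 with a charge of 1.25 e at the reactant end of the path and S8 with a charge of 1.27 e at the transition state.

Now the energy. Barriers are counted from the minimum at the reactant end of the path; unless something else is named they are given in electronic energy, in the gas phase, at ωB97M-V/def2-TZVP//B3LYP-D3(BJ)/def2-SVP. The overall step comes with a 14.0 kcal/mol reaction energy in electronic energy between the minima at the two ends of the path at ωB97M-V/def2-TZVP//B3LYP-D3(BJ)/def2-SVP in the gas phase.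

Does a surrounding medium change the climb? Going from the gas phase to the SMD (solvation model based on density) continuum model of acetonitrile at B3LYP-D3(BJ)/def2-SVP, in electronic energy, moves the barrier, counted from the reactant at its lowest located minimum, by 0.2 kcal/mol, which counts as about the same. Going from the gas phase to the SMD (solvation model based on density) continuum model of toluene at B3LYP-D3(BJ)/def2-SVP, in electronic energy, moves the barrier, counted from the reactant at its lowest located minimum, by 0.1 kcal/mol, which counts as about the same.

Next comes the climb itself, and on the geometries optimised at B3LYP-D3(BJ)/def2-SVP, the saddle point's and those of the minima on both sides, the barrier in electronic energy above the minimum at the reactant end of the path in the gas phase comes to 28.4 kcal/mol at B3LYP-D3(BJ)/def2-SVP, 34.5 kcal/mol at M06-2X/def2-TZVP, 33.9 kcal/mol at ωB97X-D/6-311+G(d,p), 37.4 kcal/mol at ωB97X-D/def2-SVP and 34.3 kcal/mol at ωB97M-V/def2-TZVP. The blind forecast of 25.0 kcal/mol for the barrier in electronic energy above the minimum at the reactant end of the path at ωB97M-V/def2-TZVP//B3LYP-D3(BJ)/def2-SVP in the gas phase came out 9.3 kcal/mol too low.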